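Let us put the step on the board exactly as drawn: `C=C/C=C/[c:8]1o[cH:2][cH:9][cH:7]1.FC(F)[CH:6]=[O:5]>>C=C/C=C/[C@:8]12O[C@H:2]([CH:9]=[CH:7]1)[O:5][C@H:6]2C(F)F`.

The forecaster's first thought was the price paid by the furan ring: that ring would have to give up its special stabilization on the way to the bicyclic product. Before we follow that thought, we should fix what the drawing itself tells us.

The step drawn here, read from left to right, is a hetero-Diels-Alder reaction of a diene with a heterodienophile.

Partner A is `C=C/C=C/[c:8]1[cH:7][cH:9][cH:2]o1`, which bears C2, C7, C8 and C9, and partner B is `[O:5]=[CH:6]C(F)F`, which bears O5 and C6.

In partner A, C8 carries the butadienyl chain, C2 carries a hydrogen, and both stand next to the ring oxygen. In partner B, C6 is the carbonyl carbon and carries the difluoromethyl group, while O5 is the carbonyl oxygen. Two bonds form, C8-C6 and C2-O5. C7-C9 rises to a double bond, C8-C7 and C9-C2 drop to single bonds, and C6-O5 drops to a single bond. The reacting atoms C8, C7, C9, C2, O5 and C6 make up a ring of six atoms, and we follow the exo path.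

Now back to the forecaster's reasoning. The forecaster expected a carbonyl to be a poorer partner than an alkene, and it reasoned that this would add to the cost of the furan ring. The forecaster argued that the difluoromethyl group would make C6 strongly electrophilic. The forecaster also reasoned, probably mistakenly, that the butadienyl chain would raise the electron density at C8 (such a chain tends to make C2 the more nucleophilic end of the furan diene). From that pairing the carbon-carbon bond was expected to lead. The forecaster assumed that O5 would have little drive to bond until the carbon end had committed, and it expected the carbon-oxygen bond to lag. The activated aldehyde should help, but the forecaster judged that the lost stabilization of the ring would keep the barrier up. The forecaster inferred a length for each forming bond, with C2-O5 expected to be the longer of the two. Long forming bonds were expected alongside a ring that had begun to pucker, and the forecaster concluded that the transition state would be central.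

So let us walk through the calculation, starting with the geometry at the saddle point. The optimised structure has a C8-C6 distance of 1.95 Å at the transition state. The forecast of 2.10 Å for C8-C6 is 0.15 Å longer than the calculated value and counts as a hit.

We move to the oxygen end of the new ring, where we find a C2-O5 distance of 1.89 Å. The forecast of 2.30 Å for C2-O5 is 0.41 Å longer than the calculated value. The guess that C2-O5 would be the longer of the two forming bonds does not hold.

To see where these two bonds are heading, we look at the other end of the path, with a C8-C6 distance of 1.59 Å at the product end of the path and a C2-O5 distance of 1.45 Å.

Lengths alone leave open how far the electrons have gone, so we turn to the bonding, and we need one convention for that: the bond orders are of Wiberg's kind, in the IAO basis and the charges are IAO charges, at B3LYP-D3(BJ)/def2-SVP. At the saddle point the two new bonds show a bond order of 0.53 for C8-C6 at the transition state and a bond order of 0.44 for C2-O5. Within the ring of partner A we have a bond order of 1.66 for C7-C9, a bond order of 1.15 for C8-C7 and a bond order of 1.20 for C9-C2. The carbonyl of partner B shows a bond order of 1.33 for C6-O5.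

Let us write the progress next to those figures. C8-C6 has made 58% of its change in bond order, and C2-O5 has made 48% of its change in bond order. On average the two forming bonds stand at 53% of their change in bond order, with a synchronicity of 0.91 at the transition state. The blind forecast that the transition state would be central holds: this is a central transition state. The path has a single stage.

What about the electrons passing between the two molecules? Partner A has given up 0.30 e of charge at the transition state, and partner B has taken up 0.30 e of charge at the transition state. On O5 we can set -0.34 e on O5 at the reactant end of the path beside -0.45 e on O5 at the transition state.

Which pair of frontier orbitals lies closer? Partner A brings the HOMO of partner A at -5.5 eV at B3LYP-D3(BJ)/def2-SVP, and partner B brings the LUMO of partner B at -1.9 eV at B3LYP-D3(BJ)/def2-SVP. The gap from the HOMO of partner B to the LUMO of partner A at B3LYP-D3(BJ)/def2-SVP, 6.4 eV, is larger than the gap from the HOMO of partner A to the LUMO of partner B at B3LYP-D3(BJ)/def2-SVP, 3.6 eV.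

That leaves the energies, and we fix what they mean before we write any down: unless something else is named, barriers are counted from the separated molecules and given in electronic energy, in the gas phase, at ωB97X-D/def2-TZVP//B3LYP-D3(BJ)/def2-SVP.

We begin with the price of bending both molecules into their saddle-point shapes, and with what they recover from each other. The 31.3 kcal/mol of electronic energy to distort partner A, the 20.1 kcal/mol of electronic energy to distort partner B and the electronic interaction energy of -30.4 kcal/mol between them add up to the barrier of 21.0 kcal/mol in electronic energy above the separated molecules at B3LYP-D3(BJ)/def2-SVP in the gas phase.

For the whole step, the calculation gives a reaction energy of 4.2 kcal/mol between the separate, relaxed molecules of the two sides, in electronic energy at ωB97X-D/def2-TZVP//B3LYP-D3(BJ)/def2-SVP in the gas phase.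

The climb itself comes out as a barrier of 25.0 kcal/mol above the separated molecules, in electronic energy at ωB97X-D/def2-TZVP//B3LYP-D3(BJ)/def2-SVP in the gas phase. The blind forecast of 24.0 kcal/mol for the barrier in electronic energy above the separated molecules at ωB97X-D/def2-TZVP//B3LYP-D3(BJ)/def2-SVP in the gas phase lies 1.0 kcal/mol under the calculated value and counts as a hit.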